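In the step `C1CN2C(N([C@H]3C[C@@H]3c3ccccc3)C(=O)[C@H]2CN1C(N(C[CH:8]=[CH2:6])c1c(C#N)ccc[c:7]1)=O)=O>>c1([C@H]2C[C@@H]2N2C(N3CCN(C[C@@H]3C2=O)C(=O)N2c3[c:7](cccc3C#N)[CH2:6][CH:8]C2)=O)ccccc1`, one new bond has to form, C6-C7, and no drawn bond breaks. C6-C8, a double bond in the reactant, becomes a single bond in the product. The change drawn is an attack of an aryl radical on an allyl group that closes a six-membered ring. The reactant carries its unpaired electron on C7, a carbon of the benzene ring. The ring carbon next to C7 bears the nitrogen atom, and the carbon beyond that one bears the cyano group. The nitrogen atom carries two further groups: the allyl chain, whose methylene is joined to C8, and a carbonyl group joined to a fused bicyclic unit with a phenylcyclopropyl substituent. C6 is the terminal carbon of the alkene and C8 its inner carbon. In the product, C6 is a ring methylene and C8 carries the unpaired electron inside the new ring.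

How close do C6 and C7 come at the saddle point, and how far has the alkene bond changed there? The computation finds C6-C7 measuring 2.34 Å in the transition state, alongside a C6-C8 distance of 1.34 Å in the transition structure. Set beside these, the alkene bond shows C6-C8 at 1.32 Å at the path's start and a C6-C8 distance of 1.49 Å at the path's product end. The same structure has a C6-C7 separation of 1.51 Å at the path's end.

What does the closure cost, and where does the product lie in energy? For the energies, counting starts at the reactant-side minimum, in gas-phase free energy (low modes treated after Grimme, 1 atm and 298 K). OrbMol v2 (a neural network potential) provided the structures and energies. The ring closure has a 4.1 kcal/mol barrier. For the step as a whole, the calculation arrives at a -39.5 kcal/mol reaction energy, between the minima at either end. The barrier rests on one initial conformer. The potential aims to copy ωB97M-V with def2-TZVPD.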